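`C[C:9]1(C)[CH:7]=[CH:4][CH:1]=[C:8](CC#N)[S:3]1>>C[C:9](C)=[CH:7]/[CH:4]=[CH:1]\[C:8](CC#N)=[S:3]`

`CCO[C:8]1=[CH:1][CH:4]=[CH:7][C:9](C)(C)[S:3]1>>CCO[C:8](/[CH:1]=[CH:4]\[CH:7]=[C:9](C)C)=[S:3]`

Taken from left to right as drawn, the one reaction is a six-electron ring opening of a 2H-thiopyran, in which the bond from sulfur to the saturated ring carbon breaks, to an open-chain thiocarbonyl compound with a cis middle double bond and so is the other.

The one change between the two structures is the group on C8: the cyanomethyl member carries a cyanomethyl group there, the ethoxy member an ethoxy group. In the cyanomethyl member a methylene carbon links the cyano group to C8; in the ethoxy member the group's oxygen is bonded straight to C8. The left-hand side of each reaction is a six-membered ring with one sulfur atom in it. There S3 is bonded to C8 and to C9, and C9 bears two methyl groups. The right-hand side of each is an open chain, with S3 on C8 as the thiocarbonyl sulfur and C9 as the dimethyl-substituted end of the chain. Both members change the same bonds. S3-C9 breaks. S3-C8 rises to a double bond, C9-C7 rises to a double bond, and C4-C1 rises to a double bond. C7-C4 drops to a single bond, and C1-C8 drops to a single bond. On the left-hand side the changed group sits on C8, a ring atom next to S3; on the right-hand side it sits on the same C8, now the thiocarbonyl carbon. C8 is itself an atom whose bonds change.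

The four numbers rest on the structures optimised at B3LYP-D3(BJ)/def2-SVP; what is compared throughout is the electronic reaction energy in the gas phase; lower means more negative or less positive, and a lower member is named only where the two differ by more than 1.0 kcal/mol; either member's reaction energy is a difference between the reactant and the product, each at its lowest located minimum: right-hand side less left-hand side.

The reaction energies at B3LYP-D3(BJ)/def2-SVP are 14.4 kcal/mol (the cyanomethyl member) and -1.3 kcal/mol (the ethoxy member); the ethoxy member's reaction energy is the lower of the two, by 15.7 kcal/mol.

Taken at B3LYP-D3(BJ)/def2-TZVP, the reaction energy is 13.6 kcal/mol in the cyanomethyl member's case and -0.9 kcal/mol in the ethoxy member's: the ethoxy member is lower in reaction energy by 14.5 kcal/mol.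

Run the ethoxy member's reaction forwards and the cyanomethyl member's backwards, on paper: the energy of that exchange is the ethoxy member's reaction energy less the cyanomethyl member's.

Putting B3LYP-D3(BJ)/def2-TZVP in place of B3LYP-D3(BJ)/def2-SVP shifts the cyanomethyl member's reaction energy by -0.8 kcal/mol and the ethoxy member's by +0.4 kcal/mol; the difference was -15.7 kcal/mol and becomes -14.5 kcal/mol: a change of 1.2 kcal/mol.

From 242 reactions of this class 263 pairs were formed and counted: one reaction energy shifts by 0.6 kcal/mol and a pair's difference by 0.4 kcal/mol (median sizes); in eight pairs out of ten the difference changes by 0.7 kcal/mol at most; ranking is possible at B3LYP-D3(BJ)/def2-SVP for 222 pairs: at B3LYP-D3(BJ)/def2-TZVP the ranking comes out the same in 216, opposite in none, too close to call in 6; this pair is part of that count.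

If the pair is a new one of this class, the difference at B3LYP-D3(BJ)/def2-SVP is kept as the estimate at B3LYP-D3(BJ)/def2-TZVP, with 0.7 kcal/mol either way covering eight cases out of ten; the lower member stays the lower in 216 of 222 pairs that can be ranked; the 0.4 kcal/mol of a difference compares with 0.6 kcal/mol for a reaction energy on its own: larger, though not double; what is measured is the change of level, not the error of either level.

Carried over unchanged, this pair's difference would be off by 1.2 kcal/mol, outside the 0.7 kcal/mol allowed; at B3LYP-D3(BJ)/def2-SVP as at B3LYP-D3(BJ)/def2-TZVP, the lower reaction energy belongs to the ethoxy member.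

How often such an estimate holds was counted on some computed cases of the class; for further cases it may hold less often.

B3LYP-D3(BJ)/def2-TZVP puts the reaction energies too low: on the same geometries ωB97M-V/def2-TZVP gives +21.3 kcal/mol for the cyanomethyl member and +5.5 kcal/mol for the ethoxy member. In electronic energy the step for the ethoxy member is therefore uphill, not downhill.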